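A: Which bonds have to be made and broken in `CCC/[CH:7]=[CH:6]\[CH2:4][N:3]=[N+:9]=[N-:8]>>CCC[C@H:7]([CH:6]=[CH2:4])[N:8]=[N+:9]=[N-:3]`?

B: N8-C7 has to form and N3-C4 has to break. As drawn, from left to right, this step is a [3,3]-sigmatropic shift of an allylic azide (Winstein rearrangement). On the left stands an open chain of six carbons with a cis double bond between C6 and C7. C7 carries a propyl group and one hydrogen, and C6 joins the methylene carbon C4, which holds the azide group through N3. The three nitrogens run N3, N9, N8, with N8 at the free end bearing the formal negative charge. On the right stands an isomer, with the azide group on C7 through N8 and N3 at the free end bearing the formal negative charge. C4-C6 rises to a double bond, and C6-C7 drops to a single bond. C4 is the methylene end of a vinyl group in the product. C7 there is a stereocentre with four different substituents: the propyl group, the vinyl group, the azide group and one hydrogen.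

Electronic energies in the gas phase are used throughout; a reaction energy is the difference between the reactant and the product, each at its lowest located minimum; the two levels differ in how the energy is computed, not in the structures: the geometries are those of B3LYP-D3(BJ)/def2-SVP. This step's reaction energy reads 0.1 kcal/mol at M06-2X/def2-TZVP and -0.1 kcal/mol at ωB97M-V/def2-TZVP, a shift of -0.2 kcal/mol; the two levels give the reaction energy opposite signs. Over 108 counted steps of this class, the shift has its median at -0.7 kcal/mol; -1.0 kcal/mol to -0.1 kcal/mol holds eight of ten; this step, one of those counted, lies inside that span. As to a further step of the class, its reaction energy at M06-2X/def2-TZVP less 0.7 kcal/mol stands for the one at ωB97M-V/def2-TZVP, allowing 0.6 kcal/mol, that span's farthest reach from its median; that margin is on the change of level alone. Applied to this step, the rule turns 0.1 kcal/mol into -0.6 kcal/mol (less 0.7 kcal/mol); the value computed at ωB97M-V/def2-TZVP is -0.1 kcal/mol, 0.5 kcal/mol away, inside the margin.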